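Both paths start from the same two molecules. The ketene `O=[C:9]=[CH:6]Br` carries a bromine atom and a hydrogen on C6, while C9 stands between C6 and the carbonyl oxygen. The six-membered ring `C1CO[CH:3]=[CH:2]C1` holds one double bond, C3-C2. The ring oxygen is bonded to C3, and C2 is bonded to a methylene group of the ring.

Which bonds can be made? On path 2 the new bonds are C9-C3 and C6-C2, giving `O=[C:9]1[C@@H:6](Br)[C@@H:2]2CCCO[C@H:3]12`. On path 1 the new bonds are C9-C2 and C6-C3, giving `O=C1[C@H]2CCCO[C@H]2[C@H]1Br`. Each product holds a four-membered ring joined to the six-membered one. The fork is a matter of which carbon of the ketene meets the carbon that bears the ring oxygen.

What would one expect from the drawings alone? The forecaster reasoned that C9 would be the electrophilic carbon of the ketene, and that the bromine would add to this pull. It reasoned that the ring oxygen would push its lone pair toward C2, and that C3 would be the place to carry positive charge next to oxygen. The forecaster expected that path 1 would have the lower barrier, since this path would join C9 to C2. On path 2 the positive charge would fall on C2, where the forecaster pictured no oxygen to steady it. The gap was expected to equal roughly what an alkoxy group would give a nascent cation.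

For what follows, energies are given in electronic energy at ωB97M-V/def2-TZVP//B3LYP-D3(BJ)/def2-SVP in the gas phase, unless something else is named, and a barrier is counted from the separated molecules. On the order of the two barriers, the blind forecast that path 1 would have the lower barrier holds: the barrier in electronic energy above the separated molecules at ωB97M-V/def2-TZVP//B3LYP-D3(BJ)/def2-SVP in the gas phase on path 2, 27.8 kcal/mol, is higher than that on path 1, 8.9 kcal/mol. The blind forecast of 9.0 kcal/mol for the gap by which path 1 would lie below the other, both barriers taken in electronic energy above the separated molecules at ωB97M-V/def2-TZVP//B3LYP-D3(BJ)/def2-SVP in the gas phase, came out 9.9 kcal/mol too small.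

How does path 2 look at its saddle point? The optimised structure shows lengths of 2.50 Å for C6-C2 and 1.73 Å for C9-C3 at the transition state of path 2. Here by bond order is meant the Wiberg bond order in the IAO basis, at B3LYP-D3(BJ)/def2-SVP. By that count at the transition state of path 2, C9-C3 is further along than C6-C2, and the two forming bonds have made 49% of their change in bond order on average at the transition state of path 2. In position, the transition state of path 2 is central.

And path 1? Its saddle point has lengths of 2.73 Å for C6-C3 and 1.77 Å for C9-C2 at the transition state of path 1. Again the bond to C9 is the one to look at: at the transition state of path 1, C9-C2 is further along than C6-C3. In the calculation the two forming bonds have made 39% of their change in bond order on average at the transition state of path 1, and the transition state of path 1 is early.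

What is the verdict from the common zero? Computed, the barrier in electronic energy above the separated molecules at ωB97M-V/def2-TZVP//B3LYP-D3(BJ)/def2-SVP in the gas phase of path 2 lies 18.9 kcal/mol above that of path 1. Accordingly, path 1 is favoured over path 2, of the paths computed.

How evenly do the two new bonds advance on each path? Side by side, the synchronicity at the transition state of path 2, 0.63, is larger than that at the transition state of path 1, 0.35.

Where do the products lie? For the two sides, the reaction energy in electronic energy between the separate, relaxed molecules of the two sides at ωB97M-V/def2-TZVP//B3LYP-D3(BJ)/def2-SVP in the gas phase on path 1, -29.7 kcal/mol, is lower than that on path 2, -27.4 kcal/mol.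

Does the mean share of bond making at the transition state go along with the barrier?

In this pair the lower barrier in electronic energy above the separated molecules at ωB97M-V/def2-TZVP//B3LYP-D3(BJ)/def2-SVP in the gas phase goes with the smaller mean share of their change in bond order that the two forming bonds have made at the transition state.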